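`C[C@H:3]([CH3:2])[S@:1](c1ccc(OC(F)(F)F)cc1)=[O:8]`

In this step H2-O8 forms, H2-C2 breaks and C3-S1 breaks, and you read them off this drawing: `C[C@H:3]([CH3:2])[S@:1](c1ccc(OC(F)(F)F)cc1)=[O:8]>>C[CH:3]=[CH2:2].FC(F)(F)Oc1ccc([S:1][OH:8])cc1`. The step drawn here, read from left to right, is a sulfoxide syn elimination.

What do you have on the left? One molecule, a sulfoxide. S1 carries O8, C3 and a benzene ring, and across that ring from S1 stands a trifluoromethoxy group. C3 is the central carbon of an isopropyl group: it bears one hydrogen, a methyl group and C2. C2 is the carbon of the other methyl group, and H2 is one of its three hydrogens. The reacting atoms are H2, C2, C3, S1 and O8.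

And on the right? Two molecules. One is propene, `[CH2:2]=[CH:3]C`, built from C2, C3 and the methyl group on C3. The other is the sulfenic acid `[OH:8][S:1]c1ccc(OC(F)(F)F)cc1`, in which S1 bears the benzene ring and O8, and O8 bears the former H2.

Now walk through the changes. Where does H2 go? It passes from C2 to O8: H2-C2 breaks and H2-O8 forms. C3-S1 breaks as well, and that cut is what parts the two product molecules. What becomes of the two carbons? C2-C3 rises to a double bond. C2 ends as the methylene end of propene, with two hydrogens, while C3 ends with one hydrogen, the methyl group and C2. You should also look at the link between sulfur and oxygen: it is drawn double on the left and single on the right.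

A reaction energy is the difference between the separate, relaxed molecules of the two sides; all energies are electronic energies in the gas phase; both levels are run on one set of geometries, from B3LYP-D3(BJ)/def2-SVP. The reaction energy of this step is 13.3 kcal/mol at B3LYP-D3(BJ)/def2-SVP, 19.5 kcal/mol at ωB97M-V/def2-TZVP; the shift is +6.2 kcal/mol. Over 87 counted steps of this class, the median shift is +6.2 kcal/mol and eight of ten fall between +4.6 kcal/mol and +7.3 kcal/mol; this step, one of those counted, lies inside that span. As to a further step of the class, the estimate of the reaction energy at ωB97M-V/def2-TZVP is the value at B3LYP-D3(BJ)/def2-SVP plus 6.2 kcal/mol, allowing 1.6 kcal/mol, that span's farthest reach from its median; it is the shift's spread that the margin measures: how near either level comes to the true value is another matter. Worked on this step, 13.3 kcal/mol plus 6.2 kcal/mol makes 19.5 kcal/mol: the value at ωB97M-V/def2-TZVP, to the tenth.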